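`C[CH:2]=[N+:5]=[N-:4].CC(=O)[C:9]#[CH:1]`

The bonds to be made are C2-C9 and N4-C1, and the bonds to be taken down from their drawn order are C2-N5 and C9-C1; all four stand in this reaction: `C[CH:2]=[N+:5]=[N-:4].CC(=O)[C:9]#[CH:1]>>CC(=O)[C:9]1=[CH:1][N:4]=[N:5][C@H:2]1C`. As drawn, from left to right, this step is a 1,3-dipolar cycloaddition of a diazo compound to an alkyne.

The diazo compound is diazoethane, `C[CH:2]=[N+:5]=[N-:4]`. Its three-atom chain runs C2, N5, N4, drawn with a double bond between each neighbouring pair, a formal positive charge on N5 and a formal negative charge on N4. C2 is the carbon end of the chain and carries one hydrogen and one methyl group. N4 is the nitrogen end and carries nothing else. The alkyne is `CC(=O)[C:9]#[CH:1]`, a terminal alkyne with a ketone beside it. C1 is the terminal carbon and carries one hydrogen. C9 is the inner alkyne carbon and carries the acetyl group, which is drawn the same on each side of the arrow.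

The two ends of the chain meet the two ends of the triple bond. C2 pairs with C9, the carbon with the acetyl group, and N4 pairs with C1, the carbon with the hydrogen. C2-N5 drops to a single bond. C9-C1 drops to a double bond. Every atom of the two molecules stays in the product.

That product, `CC(=O)[C:9]1=[CH:1][N:4]=[N:5][C@H:2]1C`, has a five-membered ring, closed by the new bonds C2-C9 and N4-C1. C2 is now a saturated ring carbon and a stereocentre, with its hydrogen and methyl group. C9 keeps the acetyl group and C1 its hydrogen, on the ring's carbon-carbon double bond. N4 and N5 are neutral, joined by a double bond as drawn.

In this class two molecules meet at the saddle point; level, geometries and harmonic frequencies: B3LYP-D3(BJ)/def2-SVP, gas phase; both barriers count from the separated molecules. Added here is the change in zero-point energy, the energy that a molecule's vibrations keep even at absolute zero. The barrier goes from 5.2 kcal/mol in electronic energy to 6.6 kcal/mol with zero-point energy: by +1.4 kcal/mol. 227 reactions counted for the class: a median correction of +0.8 kcal/mol, four in five between +0.5 kcal/mol and +1.2 kcal/mol. For a further reaction of the class: its electronic barrier plus 0.8 kcal/mol, margin 0.4 kcal/mol: enough in at least four of five counted reactions. 5.2 kcal/mol plus 0.8 kcal/mol makes 6.0 kcal/mol; computed: 6.6 kcal/mol; the gap, 0.6 kcal/mol, lies outside the margin.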